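`C[C:2]1=[CH:1][CH:3]=[CH:5]C1.N#C[CH:6]=[CH2:8]`

What has to be known before anything is said about these four paths? To begin with, the ring in which the bonds change. In every path the reacting atoms close a ring of six atoms: C2, C1, C3 and C5 of the diene `C[C:2]1=[CH:1][CH:3]=[CH:5]C1`, and C6 and C8 of the alkene `N#C[CH:6]=[CH2:8]`. C2 bears the methyl group, C5 bears only hydrogen. C6 bears the cyano group, C8 is the methylene end.

Where is the fork? The alkene can meet the diene in two orientations. In the ortho paths C2-C6 forms and C5-C8 forms, as in `C[C:2]1=[CH:1][CH:3]=[CH:5]C1.N#C[CH:6]=[CH2:8]>>C[C@@:2]12C[C@@H:5]([CH:3]=[CH:1]1)[CH2:8][C@@H:6]2C#N`. In the meta paths C2-C8 forms and C5-C6 forms, as in `C[C:2]1=[CH:1][CH:3]=[CH:5]C1.N#C[CH:6]=[CH2:8]>>C[C@@:2]12C[C@@H:5]([CH:3]=[CH:1]1)[C@@H:6](C#N)[CH2:8]2`. Each orientation comes with an endo and an exo transition state, which gives four paths and four products: `C[C@@:2]12[CH:1]=[CH:3][C@@H:5]([CH2:8][C@@H:6]1C#N)C2` by exo ortho, `C[C@:2]12[CH:1]=[CH:3][C@H:5](C1)[C@@H:6](C#N)[CH2:8]2` by endo meta, `C[C@:2]12[CH:1]=[CH:3][C@H:5](C1)[C@H:6](C#N)[CH2:8]2` by exo meta and `C[C@:2]12[CH:1]=[CH:3][C@H:5]([CH2:8][C@@H:6]1C#N)C2` by endo ortho. In all four, C1-C3 rises to a double bond, and C1-C2, C3-C5 and C6-C8 drop to single bonds.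

Three questions stay open. How far has each new bond come at the saddle point? How high is each barrier? Do the products differ in energy?

A word on the measures is needed before the bonds: the bond orders are of Wiberg's kind, in the IAO basis and the charges are IAO charges, at B3LYP-D3(BJ)/def2-SVP. As for the place of the saddle points, the transition state is early in all four paths.

Take exo ortho. What do its two new bonds show? C2-C6 stands at 25% of its change in bond order at the transition state of the exo ortho path, and C5-C8 stands at 49% of its change in bond order. The calculation's reading of that pair is that at the transition state of the exo ortho path, C2-C6 is less advanced than C5-C8. How is charge spread over the two alkene carbons there? The analysis finds -0.24 e on C6 at the transition state of the exo ortho path and -0.24 e on C8.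

Now endo meta, where the methylene end meets the methyl-bearing carbon. C2-C8 stands at 43% of its change in bond order at the transition state of the endo meta path, and C5-C6 stands at 32% of its change in bond order. The alkene carbons carry -0.21 e on C6 and -0.26 e on C8.

Does exo meta look different? C2-C8 stands at 44% of its change in bond order at the transition state of the exo meta path, and C5-C6 stands at 32% of its change in bond order.

Endo ortho remains. C2-C6 stands at 28% of its change in bond order at the transition state of the endo ortho path, and C5-C8 stands at 46% of its change in bond order. Here too the computed bond orders give a sequence: at the transition state of the endo ortho path, C5-C8 is further along than C2-C6.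

Bond progress is not yet a barrier. For the energies a convention must be fixed: what follows is electronic energy at ωB97M-V/def2-TZVP on geometries from B3LYP-D3(BJ)/def2-SVP in the gas phase wherever nothing else is named, with each barrier counted from the separated molecules. Exo ortho has a 12.4 kcal/mol barrier in electronic energy above the separated molecules at ωB97M-V/def2-TZVP//B3LYP-D3(BJ)/def2-SVP in the gas phase on the exo ortho path. What does turning the alkene round do within the exo pair? In the calculation, from the exo ortho path to the exo meta path the barrier in electronic energy above the separated molecules at ωB97M-V/def2-TZVP//B3LYP-D3(BJ)/def2-SVP in the gas phase goes up by 1.3 kcal/mol, from 12.4 kcal/mol to 13.7 kcal/mol. Endo meta is set against exo ortho as well: the barrier in electronic energy above the separated molecules at ωB97M-V/def2-TZVP//B3LYP-D3(BJ)/def2-SVP in the gas phase on the endo meta path, 13.9 kcal/mol, is higher than that on the exo ortho path, 12.4 kcal/mol. How wide is the whole spread? The four paths span a range of 1.5 kcal/mol between the lowest and the highest value of the barrier in electronic energy above the separated molecules at ωB97M-V/def2-TZVP//B3LYP-D3(BJ)/def2-SVP in the gas phase in the series. Endo ortho and exo meta are still to be set side by side: the barrier in electronic energy above the separated molecules at ωB97M-V/def2-TZVP//B3LYP-D3(BJ)/def2-SVP in the gas phase on the endo ortho path, 12.8 kcal/mol, and that on the exo meta path, 13.7 kcal/mol, are about the same.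

Do the products tell the paths apart? The computed reaction energies come out as follows, in rising order of the reaction energy in electronic energy between the separate, relaxed molecules of the two sides at ωB97M-V/def2-TZVP//B3LYP-D3(BJ)/def2-SVP in the gas phase: the endo ortho path, -32.2 kcal/mol, and the exo ortho path, -32.0 kcal/mol, and the exo meta path, -31.7 kcal/mol, and the endo meta path, -31.6 kcal/mol, about the same.

How much hangs on the level of theory? At the level of the geometries exo ortho shows a 6.3 kcal/mol barrier in electronic energy above the separated molecules at B3LYP-D3(BJ)/def2-SVP in the gas phase on the exo ortho path. Endo ortho shows a 7.5 kcal/mol barrier in electronic energy above the separated molecules at B3LYP-D3(BJ)/def2-SVP in the gas phase on the endo ortho path.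

What is left is the pair of ortho paths. For these two, the barrier in electronic energy above the separated molecules at ωB97M-V/def2-TZVP//B3LYP-D3(BJ)/def2-SVP in the gas phase of the endo ortho path and that of the exo ortho path lie 0.4 kcal/mol apart, which counts as about the same. On the verdict, the exo ortho path and the endo ortho path lie too close to name a winner.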